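Exam question: for the step `Cc1ccc([N:9]=[N+:5]=[N-:2])cc1.[CH:7]#[CH:8]>>Cc1ccc(-[n:9]2[n:5][n:2][cH:8][cH:7]2)cc1`, how high is the barrier and what does the transition state look like?

The forecaster saw the drawn structures and the changing bonds, but it saw no computed number. The step drawn here, read from left to right, is a 1,3-dipolar cycloaddition of an azide to an alkyne. Partner A is `Cc1ccc([N:9]=[N+:5]=[N-:2])cc1`, which bears N2, N5 and N9, and partner B is `[CH:7]#[CH:8]`, which bears C7 and C8. N9 bears the aryl ring, and that ring carries a methyl group. N2 is the terminal nitrogen of the azide chain. C7 and C8 are the two carbons of the triple bond. Two bonds form, N9-C7 and N2-C8. The product holds a five-membered ring.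

The answer starts with the forecast, and the barrier comes first. The forecaster judged partner B to be unactivated. It expected no strong electronic match between the partners. The forecaster reasoned that the barrier would be that of a sluggish thermal cycloaddition. It reasoned that the loss of translational and rotational entropy should add on top of the electronic barrier.

The forecast then turns to the shape of the saddle point. The forecaster reasoned that the step would be strongly exergonic. The transition state should then be early, with both forming bonds still long. The forecaster mistook N2 for the more nucleophilic end, which in an azide is the substituted nitrogen, and argued that the aryl group on N9 would delay the bond at that nitrogen. It expected N2-C8 to be slightly shorter than N9-C7.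

Now the calculation, taken in the same sequence. Unless something else is named, an energy here is a free energy (harmonic, 1 M) at ωB97X-D/def2-TZVP on geometries from B3LYP-D3(BJ)/def2-SVP in the gas phase and a barrier is counted from the separated molecules. Across the whole step, the calculation finds a reaction energy that comes to -57.8 kcal/mol in free energy (harmonic, 1 M) between the separate, relaxed molecules of the two sides at ωB97X-D/def2-TZVP//B3LYP-D3(BJ)/def2-SVP in the gas phase.

Electronic energy comes next, where the climb divides into the distortion of each partner and the interaction between them. The electronic distortion energy of partner B at B3LYP-D3(BJ)/def2-SVP in the gas phase, 6.3 kcal/mol, is smaller than that of partner A, 18.7 kcal/mol. The 18.7 kcal/mol of electronic energy to distort partner A, the 6.3 kcal/mol of electronic energy to distort partner B and the electronic interaction energy of -11.2 kcal/mol between them add up to the barrier of 13.8 kcal/mol in electronic energy above the separated molecules at B3LYP-D3(BJ)/def2-SVP in the gas phase.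

Turning to free energy, the step faces a barrier that comes to 28.5 kcal/mol in free energy (harmonic, 1 M) above the separated molecules at ωB97X-D/def2-TZVP//B3LYP-D3(BJ)/def2-SVP in the gas phase. The blind forecast of 27.0 kcal/mol for the barrier in free energy (harmonic, 1 M) above the separated molecules at ωB97X-D/def2-TZVP//B3LYP-D3(BJ)/def2-SVP in the gas phase turned out 1.5 kcal/mol too low, which counts as a hit.

The second part of the question concerns the geometry of the saddle point, and the forming bonds are the place to begin. The optimised structure has an N9-C7 distance of 2.20 Å at the transition state. The forecast of 2.32 Å for N9-C7 turned out 0.12 Å too long, which counts as a hit. For the other new bond, the same structure has an N2-C8 distance of 2.15 Å. The forecast of 2.22 Å for N2-C8 turned out 0.07 Å too long, which counts as a hit. N2-C8 at the transition state, 2.15 Å, is shorter than N9-C7, 2.20 Å. The finished ring has an N9-C7 distance of 1.36 Å at the product end of the path and an N2-C8 distance of 1.36 Å.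

Distances alone leave the electronic side of the saddle point open, so charges and bond orders come next. Charges are IAO charges and bond orders are Wiberg bond orders in the IAO basis, at B3LYP-D3(BJ)/def2-SVP. The two molecules meet at the saddle point with a net charge of -0.02 e on partner A at the transition state and a net charge of 0.02 e on partner B at the transition state. The forming bonds there show a bond order of 0.27 for N9-C7 at the transition state and a bond order of 0.32 for N2-C8. The bond order of N9-C7 at the transition state, 0.27, and that of N2-C8, 0.32, are about the same. Bonds present from the start of the path show a bond order of 2.11 for N5-N2 at the transition state and a bond order of 2.61 for C7-C8.

The last thing to place is the position of the saddle point along the path. The path has a single stage. N9-C7 stands at 22% of its change in bond order at the transition state, and N2-C8 stands at 24% of its change in bond order. On average the two forming bonds stand at 23% of their change in bond order. At the transition state, N2-C8 and N9-C7 are about equally far along. The blind forecast that the transition state would be early holds: the saddle point is early.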